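In the step `NO/[C:5](=[CH:4]/N)[CH3:1].C[CH:6]=[CH2:9]>>C[CH:6]([CH3:9])[CH:4](N)[C:5](ON)=[CH2:1]`, two bonds have to form, C4-C6 and C9-H1, and one has to break, C1-H1. The hydrogen H1 leaves the methyl carbon C1 of `[CH3:1]/[C:5](=[CH:4]\N)ON` and ends on C9, the terminal carbon of `[CH2:9]=[CH:6]C`. C6, the alkene carbon that carries the methyl group, becomes bonded to C4, the carbon that carries the amino group. Three further bonds change their order as drawn: C5-C1 rises to a double bond, C4-C5 drops to a single bond, and C6-C9 drops to a single bond. The aminooxy group stays on C5, and in `[CH2:1]=[C:5](ON)[CH:4](N)[CH:6](C)[CH3:9]` the amino group stays on C4, which now also carries an isopropyl group.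

The saddle point and the minima on both sides were optimised at B3LYP-D3(BJ)/def2-SVP in gas phase. At this saddle point the reacting atoms C1, C5, C4, C6, C9 and H1 form a ring of six atoms. Each further level is a single point on those geometries. How high is the barrier at the geometry's own level? What do the other levels give for this same saddle point, and by how much does each number differ from the one at the geometry's own level?

Barriers are counted from the separated molecules; unless something else is named they are given in electronic energy, in the gas phase, at B3LYP-D3(BJ)/def2-SVP. The calculation gives a 29.5 kcal/mol barrier in electronic energy above the separated molecules at B3LYP-D3(BJ)/def2-SVP in the gas phase.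

Three single points are available on these structures. The first of them yields a 38.3 kcal/mol barrier in electronic energy above the separated molecules at B3LYP/def2-SVP//B3LYP-D3(BJ)/def2-SVP in the gas phase. The second yields a 36.2 kcal/mol barrier in electronic energy above the separated molecules at M06-2X/def2-TZVP//B3LYP-D3(BJ)/def2-SVP in the gas phase. The third comes out with a 37.1 kcal/mol barrier in electronic energy above the separated molecules at ωB97M-V/def2-TZVP//B3LYP-D3(BJ)/def2-SVP in the gas phase.

Now the shifts, in the same sequence. Going from B3LYP-D3(BJ)/def2-SVP to B3LYP/def2-SVP//B3LYP-D3(BJ)/def2-SVP, in electronic energy in the gas phase, raises the barrier, counted from the separated molecules, by 8.8 kcal/mol. For the second single point, going from B3LYP-D3(BJ)/def2-SVP to M06-2X/def2-TZVP//B3LYP-D3(BJ)/def2-SVP, in electronic energy in the gas phase, raises the barrier, counted from the separated molecules, by 6.7 kcal/mol. For the third, going from B3LYP-D3(BJ)/def2-SVP to ωB97M-V/def2-TZVP//B3LYP-D3(BJ)/def2-SVP, in electronic energy in the gas phase, raises the barrier, counted from the separated molecules, by 7.6 kcal/mol.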